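`FC(F)(F)/[CH:1]=[CH:2]/[CH2:3][Si:6](F)(F)F>>FC(F)(F)[C@@H:1]([CH:2]=[CH2:3])[Si:6](F)(F)F`

`F[Si:6](F)(F)[CH2:3]/[CH:2]=[CH:1]/c1cccnc1>>F[Si:6](F)(F)[C@@H:1](c1cccnc1)[CH:2]=[CH2:3]`

One class holds both reactions shown: taken from left to right as drawn, either one is a 1,3-silyl shift of an allylsilane.

Both reactions share a three-carbon chain, C1, C2 and C3, and a trifluorosilyl group whose silicon is Si6. On the left-hand side of each, Si6 is bonded to C3, a methylene carbon, and C1 and C2 are joined by a trans double bond. On the right-hand side of each, Si6 is bonded to C1, and C2 and C3 form a vinyl group on C1, with C3 as its terminal methylene. Si6-C1 forms and Si6-C3 breaks. C3-C2 rises to a double bond, and C2-C1 drops to a single bond. On the right-hand side C1 is a stereocentre, drawn as one enantiomer, with four different groups on it.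

The one group that is changed is the substituent on C1: a trifluoromethyl group in the trifluoromethyl member, and a pyridine ring in the 3-pyridyl member, joined through the ring carbon meta to the nitrogen. On the left-hand side this group sits on C1, a carbon of the double bond. On the right-hand side it sits on C1 again, the atom that now bears Si6.

Lower means more negative or less positive, and a lower member is named only where the two differ by more than 1.0 kcal/mol; for both members the reaction energy is taken between the reactant and the product, each at its lowest located minimum, right-hand side less left-hand side; the four reaction energies are electronic energies, computed at B3LYP-D3(BJ)/def2-SVP; reactants and products keep their gas-phase structures, and the solvent model is applied to these in a single-point calculation. Taken in the gas phase, the reaction energy is 2.5 kcal/mol in the trifluoromethyl member's case and 6.0 kcal/mol in the 3-pyridyl member's; the difference comes to 3.5 kcal/mol, and the lower value belongs to the trifluoromethyl member. In a conductor-like polarizable continuum model of toluene the reaction energy of the trifluoromethyl member is 3.2 kcal/mol and that of the 3-pyridyl member 6.5 kcal/mol; the two differ by 3.3 kcal/mol, with the trifluoromethyl member the lower. The 3-pyridyl member's reaction energy less the trifluoromethyl member's equals the energy of an exchange on paper, in which the 3-pyridyl member's reaction runs forwards and the trifluoromethyl member's backwards. The trifluoromethyl member's reaction energy shifts by +0.7 kcal/mol between the gas phase and the conductor-like model of toluene; the 3-pyridyl member's shifts by +0.5 kcal/mol; the difference between the two changes by 0.2 kcal/mol, from +3.5 kcal/mol to +3.3 kcal/mol. From 183 reactions of this class 241 pairs were formed and counted: this change of medium shifts a reaction energy by 0.1 kcal/mol and the difference within a pair by 0.1 kcal/mol, median sizes; in eight pairs out of ten the difference changes by at most 0.3 kcal/mol; a lower member is named in the gas phase in 133 pairs; in the conductor-like model of toluene that member stays lower in 127, gives way in none, and the call is too close in 6; that count includes this pair. For one more pair from the class, carry the difference in the gas phase over unchanged; eight times out of ten the difference in the conductor-like model of toluene lies within 0.3 kcal/mol of that; of the 133 ranked pairs the ranking survives in 127; here the difference is no steadier than a single reaction energy, whose median shift is 0.1 kcal/mol against 0.1 kcal/mol; whether the continuum model is right in itself, these counts do not say. This pair: a change of 0.2 kcal/mol in the difference, within the 0.3 kcal/mol that covers eight pairs in ten; in the gas phase as in the conductor-like model of toluene, the lower reaction energy belongs to the trifluoromethyl member.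

How often such an estimate holds was counted on some computed cases of the class; for further cases it may hold less often.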